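Notes to self on the formyl shift in `C/[CH:3]=[C:2](/O)[C:1](O)(O)[CH:5]=O>>C[C@H:3]([CH:5]=O)[C:2](O)=[C:1](O)O`. On first seeing the structures, the forecaster pictured a bridged arrangement with the migrating carbon over the three-carbon fragment. It reasoned that this carbon would be about equally distant from the two ends.

What the drawing itself says: C5 is the aldehyde carbon. In `C/[CH:3]=[C:2](/O)[C:1](O)(O)[CH:5]=O` it is attached to C1, the carbon that carries two hydroxyl groups. In `C[C@H:3]([CH:5]=O)[C:2](O)=[C:1](O)O` it is attached to C3, the carbon that carries the methyl group. C1-C5 breaks and C5-C3 forms. C2-C3 drops to a single bond and C1-C2 rises to a double bond. The reacting atoms C1, C2, C3 and C5 close a ring of four atoms at the transition state.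

The rest of the forecast, kept short. The forecaster argued that a shift of this kind across an allyl piece should be intrinsically difficult. It thought that the three hydroxyl groups would push electron density into the fragment, and that this polarisation should bring the barrier down. It still expected a demanding step, with one bond largely gone by the time the other is made. The forecaster judged that a slightly energy-releasing step with a symmetric-looking geometry should have its transition state in the middle of the path. For the lengths, the forecaster expected the breaking bond to be strongly stretched. It expected the forming bond to be a bit longer still, since it thought bond making would trail bond breaking.

Now the computed geometry. For reference, the starting structure has a C1-C5 distance of 1.54 Å at the reactant end of the path, and the final structure has a C5-C3 distance of 1.51 Å at the product end of the path. The optimised saddle point has a C5-C3 distance of 1.91 Å at the transition state, and the forecast of 2.22 Å for C5-C3 was 0.31 Å too long. The other bond of the migrating carbon shows a C1-C5 distance of 1.85 Å. On that length, the forecast of 2.12 Å for C1-C5 was 0.27 Å too long. The saddle point carries a single imaginary frequency of 769i cm-1, and within that mode C5-C3 makes up 61% of the stretching of the two forming and breaking bonds in the imaginary mode.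

Next question: how far have the bonds come? A convention to keep in mind: by bond order is meant the Wiberg bond order in the IAO basis, by charge the IAO charge, at B3LYP-D3(BJ)/def2-SVP. The calculation finds a C5-C3 bond order of 0.53 at the transition state and a C1-C5 bond order of 0.52. The two bonds of the carbon skeleton show a C1-C2 bond order of 1.07 and a C2-C3 bond order of 1.19. In terms of progress, on average the two forming and breaking bonds stand at 49% of their change in bond order. The blind forecast that the transition state would be central holds: this is a central transition state. Also worth noting for the path as a whole: the path has a single stage.

Last, the energies. Convention: what follows is electronic energy at M06-2X/def2-TZVP on geometries from B3LYP-D3(BJ)/def2-SVP in the gas phase wherever nothing else is named, with each barrier counted from the minimum at the reactant end of the path. From one end of the path to the other there is a reaction energy in electronic energy between the minima at the two ends of the path at M06-2X/def2-TZVP//B3LYP-D3(BJ)/def2-SVP in the gas phase that comes to -1.7 kcal/mol. The climb to the saddle point is a barrier in electronic energy above the minimum at the reactant end of the path at M06-2X/def2-TZVP//B3LYP-D3(BJ)/def2-SVP in the gas phase that comes to 47.9 kcal/mol. The blind forecast of 37.0 kcal/mol for the barrier in electronic energy above the minimum at the reactant end of the path at M06-2X/def2-TZVP//B3LYP-D3(BJ)/def2-SVP in the gas phase was 10.9 kcal/mol too low.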